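What happens to the bonds of this sulfilimine in its rearrangement, and what barrier does the step have? The reaction as drawn is `COCS(=O)(=O)[N:1]=[S@:2](C)[CH2:3][C:8](C)=[CH2:4]>>COCS(=O)(=O)[N:1]([CH2:4][C:8](C)=[CH2:3])[S:2]C`. In the reactant, S2 carries a methyl group and the methylene carbon C3, and a double bond joins it to N1. N1 also bears a methoxymethylsulfonyl group. C3 is attached to C8, which carries a methyl group of its own and stands in a double bond to the terminal methylene carbon C4. The step drawn here, read from left to right, is a [2,3] rearrangement of an allyl sulfilimine to an N-allyl sulfenamide. C4-N1 forms, joining the terminal alkene carbon to nitrogen, and C3-S2 breaks. C8-C3 rises to a double bond, and C4-C8 drops to a single bond. The nitrogen-sulfur link is drawn double on the left and single on the right. In the product, C3 is the new terminal methylene carbon, N1 has three single bonds, to C4, to S2 and to the sulfonyl sulfur, and S2 has two single bonds, to its methyl group and to N1. The stereocentre drawn at S2 in the reactant is absent from the product. Barriers from the reactant at its lowest located minimum, in electronic energy, in the gas phase, on geometries optimised at B3LYP-D3(BJ)/def2-SVP. The barrier of this step: 22.6 kcal/mol at M06-2X/def2-TZVP; 25.0 kcal/mol at ωB97M-V/def2-TZVP; the move, +2.4 kcal/mol. Computed alike, 70 steps of its class show a median move of +1.3 kcal/mol; eight of ten moves range from +0.8 kcal/mol to +1.7 kcal/mol: this step lies over the upper end of that span. For a next step computed alike, put the ωB97M-V/def2-TZVP barrier at the M06-2X/def2-TZVP barrier plus the class's median, allowance 0.5 kcal/mol: in the class itself that held for eight of ten or more of the steps. Taken as it is, this step's barrier at M06-2X/def2-TZVP misses the one at ωB97M-V/def2-TZVP by 2.4 kcal/mol; the median puts the sum at 23.9 kcal/mol, a distance of 1.1 kcal/mol: outside the allowance. This step does not belong to the 70 steps counted.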